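Question: which bonds change in `CC(C)(C)[CH2:3]/[CH:8]=[CH:10]\[CH:1]=[CH:6]/[CH:7]=[CH2:9]>>CC(C)(C)/[CH:3]=[CH:8]/[CH:10]=[CH:1]\[CH:6]=[CH:7]/[CH3:9]`, and how high is the barrier of this step?

H3-C9 forms. H3-C3 breaks. As drawn, from left to right, this step is a [1,7]-sigmatropic hydrogen shift. The reactant is an open-chain conjugated triene. Its three double bonds are C8-C10, C1-C6 and C7-C9, and the single bonds C10-C1 and C6-C7 link them in one unbranched run of carbons from C8 to C9. C3 is a saturated methylene carbon attached to C8; it carries H3, a second hydrogen and a tert-butyl group. C9, the other reacting atom, is the terminal methylene carbon of the triene; it carries two hydrogens and its double bond to C7. Each of C8, C10, C1, C6 and C7 carries one hydrogen and no other substituent. As drawn, C3 and C1 stand cis on the C8-C10 double bond, and C10 and C7 stand cis on the C1-C6 double bond.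

H3 leaves C3 and binds to C9, at the opposite end of this seven-carbon stretch. C8-C10 drops to a single bond, C1-C6 drops to a single bond and C7-C9 drops to a single bond, while C3-C8 rises to a double bond, C10-C1 rises to a double bond and C6-C7 rises to a double bond. The carbon skeleton stays as it is: no carbon-carbon bond forms or breaks. What is new in the product is a methyl group at C9 and, at C3, an alkene carbon bearing one hydrogen and the tert-butyl group. As drawn, the tert-butyl group and C10 stand trans on the new C3-C8 double bond, C8 and C6 stand cis on C10-C1, and C1 and C9 stand cis on C6-C7.

Counted from the reactant at its lowest located minimum: electronic energies, gas phase, geometries from B3LYP-D3(BJ)/def2-SVP throughout. The barrier of this step: 23.9 kcal/mol at B3LYP/def2-SVP; 21.4 kcal/mol at B3LYP-D3(BJ)/def2-SVP; the move, -2.5 kcal/mol. Its class, 151 steps computed alike, has a median of -2.3 kcal/mol for that change, with eight of ten from -5.0 kcal/mol to -0.9 kcal/mol: this step lies inside that span. For a next step of this class computed alike: add the class's median to the barrier at B3LYP/def2-SVP and allow for 2.7 kcal/mol: so near the sum came to the barrier at B3LYP-D3(BJ)/def2-SVP in eight of ten or more of these steps. This step's own sum, 21.6 kcal/mol, misses its barrier at B3LYP-D3(BJ)/def2-SVP by 0.2 kcal/mol: within the allowance.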